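`F[CH2:9]/[CH:11]=[CH:1]\[CH:10]=[CH:2]/[CH:8]=[CH2:7]`

Student: How high is the barrier for carrying this hydrogen down the chain, and how much does the number differ with the level of theory?

Let us begin with the bonds: a new bond H9-C7 has to be made and the bond H9-C9 has to be broken in this reaction: `F[CH2:9]/[CH:11]=[CH:1]\[CH:10]=[CH:2]/[CH:8]=[CH2:7]>>F/[CH:9]=[CH:11]/[CH:1]=[CH:10]\[CH:2]=[CH:8]/[CH3:7]`

As drawn, from left to right, this step is a [1,7]-sigmatropic hydrogen shift.

Read the structures from the left. In the reactant, C9 carries the fluorine and H9, and C11-C1, C10-C2 and C8-C7 are the three double bonds, with C7 as the methylene end of the chain. Now read the right side. C9-C11 rises to a double bond, C1-C10 rises to a double bond and C2-C8 rises to a double bond. C11-C1, C10-C2 and C8-C7 each drop to a single bond. C7 ends as a methyl group holding the former H9, and C9 keeps its fluorine.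

The saddle point and the minima on both sides were optimised at B3LYP-D3(BJ)/def2-SVP. Every other level here is a single point on those geometries. That leaves three questions. How high is the saddle point? Does the step release energy or take it up? And how far apart do the levels put these numbers?

Unless something else is named, an energy here is an electronic energy at B3LYP-D3(BJ)/def2-SVP in the gas phase, and a barrier is counted from the reactant at its lowest located minimum.

The passage of H9 from C9 to C7 costs a barrier of 20.3 kcal/mol in electronic energy above the reactant at its lowest located minimum at B3LYP-D3(BJ)/def2-SVP in the gas phase.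

Now take the other levels, one functional after another. Keep the basis set and strip the dispersion term away. That calculation yields a barrier of 23.0 kcal/mol in electronic energy above the reactant at its lowest located minimum at B3LYP/def2-SVP//B3LYP-D3(BJ)/def2-SVP in the gas phase. Now restore the dispersion term and change the basis set. The result here is a barrier of 22.2 kcal/mol in electronic energy above the reactant at its lowest located minimum at B3LYP-D3(BJ)/def2-TZVP//B3LYP-D3(BJ)/def2-SVP in the gas phase. A second functional comes with two basis sets. The first of them brings a barrier of 24.4 kcal/mol in electronic energy above the reactant at its lowest located minimum at M06-2X/6-31G(d)//B3LYP-D3(BJ)/def2-SVP in the gas phase. The second brings a barrier of 24.7 kcal/mol in electronic energy above the reactant at its lowest located minimum at M06-2X/6-311+G(d,p)//B3LYP-D3(BJ)/def2-SVP in the gas phase. One further functional remains, with one basis set. It gives a barrier of 23.8 kcal/mol in electronic energy above the reactant at its lowest located minimum at ωB97X-D/def2-TZVP//B3LYP-D3(BJ)/def2-SVP in the gas phase.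

Now the two ends of the step, the reactant and the product. The calculation finds a -4.7 kcal/mol reaction energy in electronic energy between the separate, relaxed molecules of the two sides at B3LYP-D3(BJ)/def2-SVP in the gas phase. Taken in the same order as the barriers, the remaining energies open with a -4.8 kcal/mol reaction energy in electronic energy between the separate, relaxed molecules of the two sides at B3LYP/def2-SVP//B3LYP-D3(BJ)/def2-SVP in the gas phase and continue with a -4.5 kcal/mol reaction energy in electronic energy between the separate, relaxed molecules of the two sides at B3LYP-D3(BJ)/def2-TZVP//B3LYP-D3(BJ)/def2-SVP in the gas phase. Then come a -4.9 kcal/mol reaction energy in electronic energy between the separate, relaxed molecules of the two sides at M06-2X/6-31G(d)//B3LYP-D3(BJ)/def2-SVP in the gas phase and a -3.9 kcal/mol reaction energy in electronic energy between the separate, relaxed molecules of the two sides at M06-2X/6-311+G(d,p)//B3LYP-D3(BJ)/def2-SVP in the gas phase. The series closes with a -5.2 kcal/mol reaction energy in electronic energy between the separate, relaxed molecules of the two sides at ωB97X-D/def2-TZVP//B3LYP-D3(BJ)/def2-SVP in the gas phase.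

Your second question remains: the shifts in the barrier against the level at which the geometries were found, again in the same order.

For the dispersion term, at B3LYP-D3(BJ)/def2-SVP, in electronic energy, the D3(BJ) dispersion term lowers the barrier, counted from the reactant at its lowest located minimum, by 2.6 kcal/mol. Next, going from B3LYP-D3(BJ)/def2-SVP to B3LYP-D3(BJ)/def2-TZVP//B3LYP-D3(BJ)/def2-SVP, in electronic energy in the gas phase, raises the barrier, counted from the reactant at its lowest located minimum, by 1.8 kcal/mol. Turning to the second functional, going from B3LYP-D3(BJ)/def2-SVP to M06-2X/6-31G(d)//B3LYP-D3(BJ)/def2-SVP, in electronic energy in the gas phase, raises the barrier, counted from the reactant at its lowest located minimum, by 4.1 kcal/mol. With its other basis set, going from B3LYP-D3(BJ)/def2-SVP to M06-2X/6-311+G(d,p)//B3LYP-D3(BJ)/def2-SVP, in electronic energy in the gas phase, raises the barrier, counted from the reactant at its lowest located minimum, by 4.4 kcal/mol. Last, going from B3LYP-D3(BJ)/def2-SVP to ωB97X-D/def2-TZVP//B3LYP-D3(BJ)/def2-SVP, in electronic energy in the gas phase, raises the barrier, counted from the reactant at its lowest located minimum, by 3.5 kcal/mol.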